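`CC(C)(O)C[CH2:8][C:1]#[N:3]`

A: Two bonds carry the whole step. C8-C1 breaks and C8-N3 forms. Nothing beyond that changes in the connectivity.

B: Show me the structures.

A: The reactant is `CC(C)(O)C[CH2:8][C:1]#[N:3]`. The cyano group hangs on the methylene carbon C8 through C1, with N3 at the outer end. The product is `CC(C)(O)C[CH2:8][N+:3]#[C-:1]`. There the same two atoms are turned round: N3 is attached to C8 and bears a formal positive charge, and C1 is terminal with a formal negative charge.

B: And the remainder of the chain?

A: Untouched as drawn. The tertiary carbon keeps its two methyl groups and its hydroxyl group, and a further methylene group separates it from C8. The whole step is `CC(C)(O)C[CH2:8][C:1]#[N:3]>>CC(C)(O)C[CH2:8][N+:3]#[C-:1]`.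

B: Where do the geometries come from?

A: The saddle point and the minima on both sides of it were optimised at B3LYP-D3(BJ)/def2-SVP in the gas phase. Every other level is a single point on those geometries.

B: Then the open questions are plain. How high is the barrier for turning the cyano group round on C8? And how does that number differ from one level to another, when the geometries stay as they are?

A: Before any energy, the convention: what follows is electronic energy at B3LYP-D3(BJ)/def2-SVP in the gas phase wherever nothing else is named, with each barrier counted from the minimum at the reactant end of the path.

B: Begin with the shifts, please, taking the geometry's own level as the reference. What does leaving out the dispersion correction do, in the same basis set?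

A: For that comparison, set against B3LYP-D3(BJ)/def2-SVP, B3LYP/def2-SVP//B3LYP-D3(BJ)/def2-SVP moves the barrier, counted from the minimum at the reactant end of the path, by 0.3 kcal/mol, which counts as about the same, both in electronic energy in the gas phase.

B: Now the two levels with the triple-zeta basis set.

A: For one of them, set against B3LYP-D3(BJ)/def2-SVP, M06-2X/def2-TZVP//B3LYP-D3(BJ)/def2-SVP lowers the barrier, counted from the minimum at the reactant end of the path, by 4.1 kcal/mol, both in electronic energy in the gas phase.

B: And the remaining level?

A: There, set against B3LYP-D3(BJ)/def2-SVP, ωB97M-V/def2-TZVP//B3LYP-D3(BJ)/def2-SVP lowers the barrier, counted from the minimum at the reactant end of the path, by 5.0 kcal/mol, both in electronic energy in the gas phase.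

B: Now the barriers themselves, in the same order of levels.

A: In full, on the geometries optimised at B3LYP-D3(BJ)/def2-SVP, the saddle point's and those of the minima on both sides, the barrier in electronic energy above the minimum at the reactant end of the path in the gas phase comes to 63.5 kcal/mol at B3LYP-D3(BJ)/def2-SVP, 63.8 kcal/mol at B3LYP/def2-SVP, 59.4 kcal/mol at M06-2X/def2-TZVP and 58.5 kcal/mol at ωB97M-V/def2-TZVP.

B: That leaves the two ends of the path. What separates the minimum with C1 on C8 from the minimum with N3 on C8?

A: At the geometry's own level the computed value is a reaction energy of 20.4 kcal/mol in electronic energy between the minima at the two ends of the path at B3LYP-D3(BJ)/def2-SVP in the gas phase.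

B: And with the dispersion correction left out?

A: The single points yield a reaction energy of 20.6 kcal/mol in electronic energy between the minima at the two ends of the path at B3LYP/def2-SVP//B3LYP-D3(BJ)/def2-SVP in the gas phase.

B: Go on to the other two.

A: Next comes a reaction energy of 20.4 kcal/mol in electronic energy between the minima at the two ends of the path at M06-2X/def2-TZVP//B3LYP-D3(BJ)/def2-SVP in the gas phase.

B: And the fourth level?

A: The series closes with a reaction energy of 20.8 kcal/mol in electronic energy between the minima at the two ends of the path at ωB97M-V/def2-TZVP//B3LYP-D3(BJ)/def2-SVP in the gas phase.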